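`[Pd+:3]<-1<-2(<-[P:6](c3ccccc3)(CCC[P:1]1(c1ccccc1)c1ccccc1)c1ccccc1)(<-[CH2:5]=[CH:4]2C#N)[c:2]1c([C@@H]2OC(NC2=O)=O)c(ccc1)OC>>[Pd+:3]1<-2(<-[c:2]3(cccc(OC)c3[C@H]3C(=O)NC(O3)=O)[CH2:5][C@H:4]1C#N)<-[P:1](CCC[P:6]2(c1ccccc1)c1ccccc1)(c1ccccc1)c1ccccc1`

Begin at the methoxy group on the benzene ring of the left-hand structure. The neighbouring ring carbon carries an oxazolidinedione ring, joined through its carbon that sits between the ring oxygen and a carbonyl group; that ring also holds a second carbonyl group and a nitrogen with its hydrogen. The next benzene carbon along is C2, and C2 is bonded to Pd3. Also on the metal is the alkene C4-C5, with a cyano group on C4 and two hydrogens on C5. The ligands of Pd3 at the start include bis(diphenylphosphino)propane. Its phosphorus atoms are P1 and P6, each with phenyl groups, and a carbon chain links them.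

The step is the shift of an aryl carbon from cationic palladium to a bound alkene. As drawn, C2-C5 forms, Pd3-C5 breaks, C4-C5 drops from a double to a single bond and Pd3-C2 loosens. The source of the energies and coordinates is the neural network potential OrbMol v2. In the end structure C5 sits between C2 and C4, and C4, still carrying its cyano group, is bonded to Pd3.

The drawing leaves some things open. Which atom lies opposite each phosphorus, and was any rearranged form computed? On Pd3, C2 lies opposite P1 at the start and C4 opposite P6 at the end; forms with the ligands rearranged were not examined. Where does the alkene lie at the start, and does the cost of turning it enter the count? At the start the alkene already lies near the plane of the other ligands, and the cost of turning it from an upright form is not counted. What becomes of C2 on the metal at the end? At the end C2 still fills a site on Pd3, and the drawing gives this looser hold as an arrow. What charge does the complex carry, and does anything accompany it? The complex bears a single positive charge overall, and no counterion was included.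

Now the shape at the three points, beginning with the carbons that join. C2-C5 is 2.72 Å in the reactant form, 2.07 Å in the transition structure and 1.53 Å in the product form. On the metal, take the aryl carbon first. Pd3-C2 runs from 2.06 Å in the reactant form to 2.14 Å at the saddle. Pd3-C5 runs from 2.38 Å through 2.33 Å in the transition structure to 2.74 Å. At the saddle point Pd3-C4 is 2.14 Å, in the product form 2.08 Å. Inside the alkene unit, C4-C5 moves from 1.36 Å in the reactant form to 1.43 Å in the transition structure and to 1.53 Å in the product form. Last come the phosphorus atoms. At the transition state Pd3-P1 is 2.33 Å; it is 2.39 Å in the reactant form and 2.25 Å in the product form. Pd3-P6 is 2.28 Å in the reactant form, 2.33 Å in the transition state and 2.36 Å in the product form.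

OrbMol v2 was fitted to ωB97M-V/def2-TZVPD, and a small network trained at that level on similar steps corrected the electronic energies. Now the energies. Gas-phase electronic energy is meant, measured from the starting form. This step has an 8.9 kcal/mol barrier. A single initial conformer stands behind the barrier. The end lies 20.8 kcal/mol below the start. That leaves a barrier of 29.7 kcal/mol for the way back.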